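Notes for later, on one reaction with one position varied. Drawn for the methoxy member, it runs `CO[C:3]1=[CH:5][CH:8]=[CH:7]C1.c1coc(C[CH:1]=[O:6])n1>>CO[C@:3]12C[C@H:7]([CH:8]=[CH:5]1)[C@@H:1](Cc1ncco1)[O:6]2`. The methoxy group sits directly on C3, a ring carbon of the diene `CO[C:3]1=[CH:5][CH:8]=[CH:7]C1`, and C3 is double-bonded to C5. C5 is joined to C8, C8 is double-bonded to C7, and C7 carries one hydrogen. A methylene carbon links C7 back to C3 and closes the five-membered ring. The other partner is the same in all four members: the aldehyde `[O:6]=[CH:1]Cc1ncco1`, with C1 double-bonded to O6 and a methylene carbon leading from C1 to the oxazole ring, at the ring carbon between its oxygen and its nitrogen.

All four members share the same bond changes. C7-C1 forms and C3-O6 forms. C1-O6 drops to a single bond, C5-C3 drops to a single bond, C7-C8 drops to a single bond, and C8-C5 rises to a double bond. In every member, the reacting atoms C3, C5, C8, C7, C1 and O6 form a ring of six atoms at the transition state. The drawn product keeps the group on C3, now also bonded to O6.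

The group on C3 is what differs. The other three members start from `CC[C:3]1=[CH:5][CH:8]=[CH:7]C1` for ethyl, `C[C:3]1=[CH:5][CH:8]=[CH:7]C1` for methyl and `Cl[C:3]1=[CH:5][CH:8]=[CH:7]C1` for chloro. In all four, the group stands on a reacting atom, the one that takes up O6, while C7 is reached from C3 through the methylene carbon. As drawn, the members sort by the atom bound to C3: oxygen in the methoxy member, carbon in the ethyl and methyl members, chlorine in the chloro member.

Open questions: how high is each barrier, and which other quantity changes from member to member along with it?

Energies now. Unless something else is named, an energy here is an electronic energy at ωB97M-V/def2-TZVP on geometries from B3LYP-D3(BJ)/def2-SVP in the gas phase and a barrier is counted from the separated molecules. The members are compared by their exo transition states, and the endo ones are left out. In the calculation, in rising order of the barrier in electronic energy above the separated molecules at ωB97M-V/def2-TZVP//B3LYP-D3(BJ)/def2-SVP in the gas phase: the methoxy member, 13.0 kcal/mol; the ethyl member, 16.1 kcal/mol; the methyl member, 17.4 kcal/mol; the chloro member, 18.6 kcal/mol.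

What does C3-O6 measure at the transition state? In the optimised structures, in rising order of the length of C3-O6 at the transition state: the ethyl member, 2.15 Å, and the methyl member, 2.15 Å, and the chloro member, 2.16 Å, about the same; the methoxy member, 2.27 Å.

One convention for the bond changes and charges: the charges are IAO charges and the bond orders are of Wiberg's kind, in the IAO basis, at B3LYP-D3(BJ)/def2-SVP. How much of its change has C3-O6 made? In rising order of the share of its change in bond order that C3-O6 has made at the transition state: the methoxy member, 23%; the chloro member, 30%, and the ethyl member, 31%, and the methyl member, 31%, about the same.

And the other new bond? C7-C1 has made 55% of its change in bond order at the transition state of the methoxy member, and C7-C1 has made 55% of its change in bond order at the transition state of the ethyl member. C7-C1 has made 56% of its change in bond order at the transition state of the methyl member, and C7-C1 has made 56% of its change in bond order at the transition state of the chloro member.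

Which of the two new bonds has come further in each member? Taking the methoxy member alone, at the transition state of the methoxy member, C3-O6 is less advanced than C7-C1. For the remaining three, at the transition state of the ethyl member, C7-C1 is further along than C3-O6, at the transition state of the methyl member, C7-C1 is further along than C3-O6, and at the transition state of the chloro member, C7-C1 is further along than C3-O6.

Where does each transition state sit on the path? The transition state of the methoxy member is early, and the transition state of the ethyl member is central. The transition state of the methyl member is central, and the transition state of the chloro member is central.

Now the charges, one atom at a time, with the members as the contrast. What does O6 carry, the atom that takes up the bond to C3? In rising order of the charge on O6 at the transition state: the methoxy member, -0.55 e; the ethyl member, -0.50 e, and the methyl member, -0.50 e, and the chloro member, -0.49 e, about the same.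

And the carbon that bears the varied group? In rising order of the charge on C3 at the transition state: the chloro member, 0.10 e; the ethyl member, 0.16 e, and the methyl member, 0.17 e, about the same; the methoxy member, 0.32 e.

Does the charge on C3 at the transition state go along with the barrier here?

Among the four members, in every pair that differs in both, the lower barrier in electronic energy above the separated molecules at ωB97M-V/def2-TZVP//B3LYP-D3(BJ)/def2-SVP in the gas phase goes with the more positive charge on C3 at the transition state; in one further pair the barrier differs though that charge does not.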